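Here is the step, and your eye goes to the groups on and beside the atoms that react: `O=[S:9]1(=O)[CH2:6][CH:5]=[CH:1][C:2](c2ccccc2F)=[CH:10][CH2:7]1>>O=[S:9]=O.Fc1ccccc1/[C:2](=[CH:1]/[CH:5]=[CH2:6])[CH:10]=[CH2:7]`.

The step drawn here, read from left to right, is a cheletropic loss of sulfur dioxide from a 2,7-dihydrothiepine 1,1-dioxide to a hexa-1,3,5-triene whose middle double bond is cis along the chain.

What sits at the sulfur? S9 carries two oxygens, each drawn with a double bond, and two carbons, C6 and C7. Each of those carbons is a methylene group with two hydrogens. Count S9, C6, C5, C1, C2, C10 and C7, and you have the seven-membered ring of `O=[S:9]1(=O)[CH2:6][CH:5]=[CH:1][C:2](c2ccccc2F)=[CH:10][CH2:7]1`. Where is the substituent? It stands on C2: a phenyl ring with a fluorine on the carbon next to the point of attachment. C1, C5 and C10 each carry one hydrogen.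

Which bonds are lost? C6-S9 breaks and C7-S9 breaks, and S9 leaves with its two oxygens as `O=S=O`. What happens in the carbon framework? C6-C5 rises to a double bond, and so does C10-C7. C5-C1 drops to a single bond, and so does C2-C10. C1-C2 rises to a double bond, and this is the middle double bond of the chain. The six carbons C6, C5, C1, C2, C10 and C7 now form the open chain of `[CH2:6]=[CH:5]/[CH:1]=[C:2](\[CH:10]=[CH2:7])c1ccccc1F`, with C6 and C7 as its two methylene ends.

As its zero a barrier has the reactant at its lowest located minimum; the geometries are those optimised in the gas phase, and a solvent model enters by single-point energies on them; every barrier here is an electronic energy at B3LYP-D3(BJ)/def2-SVP. For this step a barrier of 20.6 kcal/mol in the gas phase stands beside one of 21.2 kcal/mol in a conductor-like polarizable continuum model of toluene, a shift of +0.6 kcal/mol with the change of medium. Looking at all 137 counted steps of this class, the shifts centre on a median of +0.6 kcal/mol, with eight of ten inside +0.1 kcal/mol to +0.8 kcal/mol; this step belongs to those counted and lies within that span. For a further step that belongs to this class, its barrier in the gas phase plus 0.6 kcal/mol stands for the one in the conductor-like model of toluene; the margin on that is 0.5 kcal/mol, the farthest that the span runs from its median; the margin takes up the spread of the shift: how near a continuum model comes to a real solvent is another matter; the margin of this class is larger than half of its median shift (0.5 kcal/mol against 0.6 kcal/mol): in eight of ten counted steps the barrier shifts the same way, by +0.1 kcal/mol at one end and +0.8 kcal/mol at the other. For the step at hand, 20.6 kcal/mol plus 0.6 kcal/mol gives 21.2 kcal/mol, the very value computed in the conductor-like model of toluene, to the tenth; the barrier in the gas phase, left as it is, lies 0.6 kcal/mol from the value computed in the conductor-like model of toluene. B3LYP-D3(BJ)/def2-SVP puts this step's gas-phase barrier too low: on the same geometries ωB97M-V/def2-TZVP gives 37.6 kcal/mol.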